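The drawing comes before any number: `C/[CH:8]=[CH:2]/[CH:4]=[CH:7]/Cl.c1cc(C[CH:1]=[O:9])ccn1>>C[C@@H:8]1[CH:2]=[CH:4][C@H:7](Cl)[O:9][C@@H:1]1Cc1ccncc1`. What sits on the reacting atoms? The chain end C8 carries a methyl group, and the other chain end, C7, carries chlorine. C1 is an aldehyde carbon; it carries a hydrogen and a methylene group, and that methylene links it to a pyridine ring at the position opposite the ring nitrogen. O9 is the aldehyde oxygen. C8-C1 and C7-O9 are the new bonds. C2-C4 rises to a double bond, while C8-C2, C4-C7 and C1-O9 each drop to a single bond. The step drawn here, read from left to right, is a hetero-Diels-Alder reaction of a diene with a heterodienophile. The saddle point in the calculation is endo, and its reacting atoms form a ring of six atoms.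

How high is that saddle point? And what must be pinned down before an answer means anything: which energy, counted from where, by which method, around which medium? A barrier is a usable number only once its terms are fixed. What follows is electronic energy at ωB97M-V/def2-TZVP on geometries from B3LYP-D3(BJ)/def2-SVP in the gas phase, with each barrier counted from the separated molecules, wherever nothing else is named. On those terms, the calculation arrives at a barrier of 22.1 kcal/mol at ωB97M-V/def2-TZVP//B3LYP-D3(BJ)/def2-SVP in the gas phase, in electronic energy, above the separated molecules.

Does that figure stay put when the method changes and the structures do not? Level after level on the same structures (the saddle point and the minima on both sides, from B3LYP-D3(BJ)/def2-SVP), the barrier in electronic energy above the separated molecules in the gas phase reads 16.1 kcal/mol at B3LYP-D3(BJ)/def2-SVP, 29.8 kcal/mol at B3LYP/6-31G(d), 16.0 kcal/mol at B3LYP-D3(BJ)/6-31G(d), 18.8 kcal/mol at M06-2X/6-31G(d) and 22.1 kcal/mol at ωB97M-V/def2-TZVP. A sceptic then wants each value set against the level that produced the geometries. For the first comparison, from B3LYP-D3(BJ)/def2-SVP to B3LYP/6-31G(d)//B3LYP-D3(BJ)/def2-SVP the barrier, counted from the separated molecules, rises by 13.7 kcal/mol; both barriers are in electronic energy in the gas phase. For the second, from B3LYP-D3(BJ)/def2-SVP to B3LYP-D3(BJ)/6-31G(d)//B3LYP-D3(BJ)/def2-SVP the barrier, counted from the separated molecules, moves by 0.1 kcal/mol: the two values count as about the same; both barriers are in electronic energy in the gas phase. For the third, from B3LYP-D3(BJ)/def2-SVP to M06-2X/6-31G(d)//B3LYP-D3(BJ)/def2-SVP the barrier, counted from the separated molecules, rises by 2.7 kcal/mol; both barriers are in electronic energy in the gas phase.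

One question remains about the surroundings: what happens to the barrier once a continuum encloses the molecules? Two solvents were tried, each with two models. With the first model, going from the gas phase to a conductor-like polarizable continuum model of acetonitrile at B3LYP-D3(BJ)/def2-SVP, in electronic energy, raises the barrier, counted from the separated molecules, by 2.6 kcal/mol. With the second model, going from the gas phase to the SMD (solvation model based on density) continuum model of acetonitrile at B3LYP-D3(BJ)/def2-SVP, in electronic energy, raises the barrier, counted from the separated molecules, by 3.2 kcal/mol. The other solvent gets the same treatment. Its first model gives this result: going from the gas phase to a conductor-like polarizable continuum model of toluene at B3LYP-D3(BJ)/def2-SVP, in electronic energy, raises the barrier, counted from the separated molecules, by 1.4 kcal/mol. Its second gives this one: going from the gas phase to the SMD (solvation model based on density) continuum model of toluene at B3LYP-D3(BJ)/def2-SVP, in electronic energy, raises the barrier, counted from the separated molecules, by 2.4 kcal/mol.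

Where does the step lead?

The path has a -17.2 kcal/mol reaction energy at B3LYP-D3(BJ)/def2-SVP in the gas phase, in electronic energy, between the minima at the two ends of the path.

The same path has a -19.2 kcal/mol reaction energy at ωB97M-V/def2-TZVP//B3LYP-D3(BJ)/def2-SVP in the gas phase, in electronic energy, between the minima at the two ends of the path.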